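Draw the reaction out first: `[CH2:3]=[N+:7]=[N-:2].CC(C)(C)O[CH:5]=[C:6](C)C>>CC(C)(C)O[C@H:5]1[CH2:3][N:7]=[N:2][C:6]1(C)C`. The dipole `[CH2:3]=[N+:7]=[N-:2]` adds across the double bond of `C[C:6](C)=[CH:5]OC(C)(C)C`. C3-C5 forms, N2-C6 forms, C5-C6 and C3-N7 drop to single bonds, and the five-membered ring of `CC(C)(C)O[C@H:5]1[CH2:3][N:7]=[N:2][C:6]1(C)C` closes. Both reactions use the same dipole, and the only thing swapped is the group on C5. C6 carries two methyl groups in both members. C5 carries one hydrogen plus the group that varies. In the tert-butoxy member the oxygen of that group is bound straight to C5. In the dimethoxymethyl member, whose partner is `COC([CH:5]=[C:6](C)C)OC`, C5 is bound to a carbon that holds two methoxy oxygens. The change sits on C5 itself, an atom that gains a bond.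

The forecaster reasoned that the carbon end of the dipole would attack as a nucleophile. It reasoned that an electron-poor alkene should give the lower barrier. The forecaster thought that the dimethoxymethyl group would polarise the double bond only mildly and leave C5 slightly electrophilic, but probably mistook the direction, as C6 should be the more electrophilic carbon of this alkene. The tert-butoxy oxygen should push electron density into the double bond and toward C6, which the forecaster mistakenly took to be against the polarisation this path would need; in fact that push leaves C5, the carbon that C3 attacks, as the more electrophilic end. The forecaster thought that a tert-butoxy group on C5 would get in the way of the incoming C3. The forecaster concluded that the tert-butoxy member would have the higher barrier by a clear gap.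

Here the level is ωB97M-V/def2-TZVP//B3LYP-D3(BJ)/def2-SVP in the gas phase, energies are told in electronic energy and a barrier is measured from the separated molecules, save where something else is named. The blind forecast that the dimethoxymethyl member would have the lower barrier holds: the barrier in electronic energy above the separated molecules at ωB97M-V/def2-TZVP//B3LYP-D3(BJ)/def2-SVP in the gas phase for the tert-butoxy member, 20.9 kcal/mol, is higher than that for the dimethoxymethyl member, 17.7 kcal/mol. As to the size of the gap, the blind forecast of 4.0 kcal/mol for the gap by which the dimethoxymethyl member would lie below the other, both barriers taken in electronic energy above the separated molecules at ωB97M-V/def2-TZVP//B3LYP-D3(BJ)/def2-SVP in the gas phase, came out 0.8 kcal/mol too large, which counts as a hit. In the calculation, the barrier in electronic energy above the separated molecules at ωB97M-V/def2-TZVP//B3LYP-D3(BJ)/def2-SVP in the gas phase of the tert-butoxy member lies 3.2 kcal/mol above that of the dimethoxymethyl member. For comparison, the barrier in electronic energy above the separated molecules at B3LYP-D3(BJ)/def2-SVP in the gas phase for the tert-butoxy member, 17.4 kcal/mol, is higher than that for the dimethoxymethyl member, 13.8 kcal/mol.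

Now to the transition states. Charges are IAO charges and bond orders are Wiberg bond orders in the IAO basis, at B3LYP-D3(BJ)/def2-SVP. The transition state is early in both members. The bond to ask about next is C3-C5, the new bond on the carbon that carries the group. Here C3-C5 at the transition state of the dimethoxymethyl member, 2.26 Å, is longer than that bond at the transition state of the tert-butoxy member, 2.22 Å. Moving to the other new bond and the two ends of the dipole, the two members are about the same in the N2-C6 distance, the charge on C3 and the charge on N2, all at the transition state. As for where the step ends, the reaction energy in electronic energy between the separate, relaxed molecules of the two sides at ωB97M-V/def2-TZVP//B3LYP-D3(BJ)/def2-SVP in the gas phase for the tert-butoxy member, -37.6 kcal/mol, is higher than that for the dimethoxymethyl member, -40.4 kcal/mol.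

That leaves the two carbons of the original double bond. At C5, the atom that carries the group, the charge on C5 at the transition state of the tert-butoxy member, 0.03 e, is more positive than that at the transition state of the dimethoxymethyl member, -0.18 e. At C6, the atom with the two methyl groups, the charge on C6 at the transition state of the dimethoxymethyl member, 0.02 e, is more positive than that at the transition state of the tert-butoxy member, -0.02 e.

Which way does the barrier go with the charge on C6 in this pair?

In this pair the lower barrier in electronic energy above the separated molecules at ωB97M-V/def2-TZVP//B3LYP-D3(BJ)/def2-SVP in the gas phase goes with the more positive charge on C6 at the transition state.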